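Notes to self on what sits at the reacting atoms. In `C[C:2](Cl)=[C:3]=O`, C2 carries a methyl group and a chlorine and is double-bonded to C3, the central carbon of this ketene, whose other double bond goes to an unlabelled oxygen. In `CCC(C)=[C:6]=[O:9]`, C6 is the central carbon, double-bonded to O9 on one side and on the other to a carbon bearing a methyl group and an ethyl group. The right-hand side is one molecule, `CC/C(C)=[C:6]1/[C@@:2](C)(Cl)[C:3](=O)[O:9]1`. As drawn, from left to right, this step is a [2+2] cycloaddition of two ketenes to a 4-alkylidene beta-lactone (the diketene type). Two bonds form: C2-C6 joins the chlorine-bearing carbon to the central carbon of the other ketene, and C3-O9 links the central carbon of the chlorinated ketene to the oxygen of the other. C2-C3 drops to a single bond, and C6-O9 drops to a single bond. The ring of the product has four atoms: C2, C3, O9 and C6. C3 is the carbonyl carbon of the lactone, bonded to the ring oxygen O9. C6 is bonded to C2 and O9 and carries the exocyclic double bond to the carbon with the methyl and ethyl groups, drawn with a defined alkene geometry. C2 now has four different neighbours, a methyl group, a chlorine, C3 and C6, and is drawn with one defined configuration. Only the level of the energy changes: the geometries are those of B3LYP-D3(BJ)/def2-SVP; each reaction energy is taken between the separate, relaxed molecules of the two sides; the energies are electronic, in the gas phase. From M06-2X/def2-TZVP to ωB97M-V/def2-TZVP this step's reaction energy goes from -36.6 kcal/mol to -39.1 kcal/mol; that is a shift of -2.5 kcal/mol. Over 134 counted steps of this class, the shift has its median at -1.9 kcal/mol; -2.5 kcal/mol to -1.3 kcal/mol holds eight of ten; this step is not among those counted; it lies at the lower end of that span. For a further step in this class, the class's rule gives its reaction energy at ωB97M-V/def2-TZVP as the one at M06-2X/def2-TZVP less 1.9 kcal/mol, give or take 0.6 kcal/mol, that span's farthest reach from its median; such a margin covers the move from one level to the other and says nothing of the error left at the second. Worked on this step, -36.6 kcal/mol less 1.9 kcal/mol makes -38.5 kcal/mol; at ωB97M-V/def2-TZVP the calculation gives -39.1 kcal/mol, 0.6 kcal/mol away, inside the margin.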